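`COC(OC)[S@:9](=[O:3])[S:4][CH:8](C)C`

S9 carries a dimethoxymethyl group and the doubly bonded oxygen O3. Its third neighbour is S4, and S4 sits on C8, the central carbon of an isopropyl group. C8 holds two methyl groups and the hydrogen H8.

The reaction as drawn is `COC(OC)[S@:9](=[O:3])[S:4][CH:8](C)C>>COC(OC)[S:9][OH:3].C[C:8](C)=[S:4]`. As drawn, from left to right, this step is a syn elimination of a thiosulfinate over five centres, giving a thiocarbonyl compound and a sulfenic acid.

Which bonds change? H8-C8 breaks, H8-O3 forms, and S4-S9 breaks. C8-S4 rises to a double bond, and S9-O3 drops to a single bond. The atoms H8, C8, S4, S9 and O3 form the ring of five atoms at the transition state.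

How hard should this be? The forecaster reasoned that S4-S9 was weak and polarized by the neighbouring sulfinyl group. The forecaster expected the two methyl groups on C8 to stabilize the developing carbon-sulfur double bond. The barrier was expected to stay down, since the forecaster judged a sulfur-sulfur bond much weaker than a carbon-sulfur bond.

And where should the step end? The forecaster reasoned that a weak sulfur-sulfur bond and a carbon-hydrogen bond were traded for an oxygen-hydrogen bond and a carbon-sulfur pi bond. It thought the oxygen-hydrogen bond strong and the pi bond weak. It concluded that the step should be slightly uphill in electronic energy.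

How high is the saddle point? The setting, unless another is named: electronic energy, ωB97M-V/def2-TZVP//B3LYP-D3(BJ)/def2-SVP, the gas phase, with a barrier measured from the reactant at its lowest located minimum. The calculation gives a barrier of 28.4 kcal/mol at ωB97M-V/def2-TZVP//B3LYP-D3(BJ)/def2-SVP in the gas phase, in electronic energy, above the reactant at its lowest located minimum. The blind forecast of 26.0 kcal/mol for the barrier in electronic energy above the reactant at its lowest located minimum at ωB97M-V/def2-TZVP//B3LYP-D3(BJ)/def2-SVP in the gas phase lies 2.4 kcal/mol under the calculated value.

What happens to that number once the nuclei move? Vibrations enter with a barrier of 24.6 kcal/mol at ωB97M-V/def2-TZVP//B3LYP-D3(BJ)/def2-SVP in the gas phase, in electronic energy with zero-point energy, above the reactant at its lowest located minimum. Enthalpy brings a barrier of 24.4 kcal/mol at ωB97M-V/def2-TZVP//B3LYP-D3(BJ)/def2-SVP in the gas phase, in enthalpy, above the reactant at its lowest located minimum. Free energy comes next, with a barrier of 25.2 kcal/mol at ωB97M-V/def2-TZVP//B3LYP-D3(BJ)/def2-SVP in the gas phase, in free energy (harmonic, 1 atm), above the reactant at its lowest located minimum.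

The treatment of low modes after Grimme gives each vibration an entropy between that of a harmonic oscillator and that of a free rotor, closer to the rotor the softer the vibration, while zero-point energy and enthalpy stay harmonic. This treatment yields a barrier of 24.8 kcal/mol at ωB97M-V/def2-TZVP//B3LYP-D3(BJ)/def2-SVP in the gas phase, in free energy (low modes after Grimme, 1 atm), above the reactant at its lowest located minimum.

Does the standard state matter? The harmonic treatment shows a barrier of 25.2 kcal/mol at ωB97M-V/def2-TZVP//B3LYP-D3(BJ)/def2-SVP in the gas phase, in free energy (harmonic, 1 M), above the reactant at its lowest located minimum. The low-mode treatment shows a barrier of 24.8 kcal/mol at ωB97M-V/def2-TZVP//B3LYP-D3(BJ)/def2-SVP in the gas phase, in free energy (low modes after Grimme, 1 M), above the reactant at its lowest located minimum.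

Where does the step lead? The path has an 8.4 kcal/mol reaction energy at ωB97M-V/def2-TZVP//B3LYP-D3(BJ)/def2-SVP in the gas phase, in electronic energy, between the minima at the two ends of the path. The calculation also reports a 0.4 kcal/mol reaction energy at B3LYP-D3(BJ)/def2-SVP in the gas phase, in electronic energy, between the minima at the two ends of the path. Separation brings a 13.7 kcal/mol reaction energy at ωB97M-V/def2-TZVP//B3LYP-D3(BJ)/def2-SVP in the gas phase, in electronic energy, between the separate, relaxed molecules of the two sides. The blind forecast of 4.0 kcal/mol for the reaction energy in electronic energy between the separate, relaxed molecules of the two sides at ωB97M-V/def2-TZVP//B3LYP-D3(BJ)/def2-SVP in the gas phase lies 9.7 kcal/mol under the calculated value.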